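What can be read off the structures before any energy is asked for? The reactant `C[C:3]1=[N:2][C:4](=O)[CH:6]=[N:5]1` is a five-membered ring. C3 carries a methyl group and is bonded to both ring nitrogens, N2 and N5. C4 carries the carbonyl oxygen and is bonded to N2 and to C6. C6 bears one hydrogen and is bonded to N5.

The product `C[C:3](=[N+:5]=[CH-:6])[N:2]=[C:4]=O` is an open chain. Only one bond is cut in the step: C4-C6 breaks, and with it the ring opens. C4 keeps its oxygen, and C4-N2 rises to a double bond, so C4 ends up doubly bonded on both sides. C3-N2 drops to a single bond, and C3-N5 rises to a double bond. N5 is drawn with a positive formal charge and C6 with a negative one, and the methyl group remains on C3 throughout.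

A sceptic then asks what has to be known before any barrier is quoted. Where do the geometries come from? The saddle point and the minima on both sides of it were optimised at B3LYP-D3(BJ)/def2-SVP in the gas phase, and every other level named below is a single point on those structures. What kind of energy is meant, and from where is it counted? Here what follows is electronic energy at B3LYP-D3(BJ)/def2-SVP in the gas phase wherever nothing else is named, with each barrier counted from the minimum at the reactant end of the path.

How high is the saddle point for opening the ring, and how does that number depend on the level named beside it? At the geometry's own level the calculation finds a 43.9 kcal/mol barrier in electronic energy above the minimum at the reactant end of the path at B3LYP-D3(BJ)/def2-SVP in the gas phase. With the dispersion term left out, the result is a 44.1 kcal/mol barrier in electronic energy above the minimum at the reactant end of the path at B3LYP/def2-SVP//B3LYP-D3(BJ)/def2-SVP in the gas phase. The next level in the series yields a 50.9 kcal/mol barrier in electronic energy above the minimum at the reactant end of the path at M06-2X/def2-TZVP//B3LYP-D3(BJ)/def2-SVP in the gas phase. The remaining one returns a 51.5 kcal/mol barrier in electronic energy above the minimum at the reactant end of the path at ωB97M-V/def2-TZVP//B3LYP-D3(BJ)/def2-SVP in the gas phase.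

What does the open chain cost against the ring? The geometry's own level has a reaction energy of 26.0 kcal/mol in electronic energy between the minima at the two ends of the path at B3LYP-D3(BJ)/def2-SVP in the gas phase. Next comes a reaction energy of 25.3 kcal/mol in electronic energy between the minima at the two ends of the path at B3LYP/def2-SVP//B3LYP-D3(BJ)/def2-SVP in the gas phase. Then there is a reaction energy of 33.1 kcal/mol in electronic energy between the minima at the two ends of the path at M06-2X/def2-TZVP//B3LYP-D3(BJ)/def2-SVP in the gas phase. The series closes with a reaction energy of 37.8 kcal/mol in electronic energy between the minima at the two ends of the path at ωB97M-V/def2-TZVP//B3LYP-D3(BJ)/def2-SVP in the gas phase.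

How large is each shift of the barrier against the geometry's own level, and which way does it go? Taking the levels in the same order, in electronic energy in the gas phase, the change from B3LYP-D3(BJ)/def2-SVP to B3LYP/def2-SVP//B3LYP-D3(BJ)/def2-SVP moves the barrier, counted from the minimum at the reactant end of the path, by 0.2 kcal/mol, which counts as about the same. In electronic energy in the gas phase, the change from B3LYP-D3(BJ)/def2-SVP to M06-2X/def2-TZVP//B3LYP-D3(BJ)/def2-SVP raises the barrier, counted from the minimum at the reactant end of the path, by 6.9 kcal/mol. In electronic energy in the gas phase, the change from B3LYP-D3(BJ)/def2-SVP to ωB97M-V/def2-TZVP//B3LYP-D3(BJ)/def2-SVP raises the barrier, counted from the minimum at the reactant end of the path, by 7.6 kcal/mol.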